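The step as drawn, `CC(C)C/[C:8](=[CH:5]/[CH-:4][N+:1]#[C:7]C)[CH3:2]>>CC(C)C[C:8](/[CH:5]=[CH:4]\[N:1]=[CH:7]\C)=[CH2:2]`, carries a methyl group on C7, while C8 bears the methyl carbon C2 along with an isobutyl group. As drawn, from left to right, this step is a [1,6] shift of hydrogen from a methyl group, cis to the dipole on the far carbon of the vinyl group, to the nitrile carbon of a C-vinyl nitrile ylide, giving a 2-azatriene. In the reactant, C4 and C5 each hold one hydrogen, C4 bears the formal negative charge, N1 bears the formal positive charge, and N1 stands in a triple bond to C7. The atoms from C2 to C7 form a chain of six through C8, C5, C4 and N1, and H2 sits on C2 at one end of it. H2-C2 breaks and H2-C7 forms. C2-C8 rises to a double bond, C5-C4 rises to a double bond, and C8-C5 drops to a single bond. In the product, C2 is a methylene end on C8, C7 bears the former H2 and its methyl group, and N1 carries a double bond to C7. No formal charge remains on N1 or C4. C8 and N1 are drawn cis across C5-C4, and C4 and the methyl group on C7 are drawn trans across the double bond at C7. All barriers rest on electronic energies from B3LYP-D3(BJ)/def2-SVP; each barrier stands above the reactant at its lowest located minimum; no structure was relaxed in a solvent model: each such model acts on the gas-phase geometries as they are. For this step the calculation gives a barrier of 12.8 kcal/mol in the gas phase and of 13.4 kcal/mol in a conductor-like polarizable continuum model of toluene, and the shift is +0.6 kcal/mol. In the class as counted, 166 steps, eight of ten shifts lie from +0.4 kcal/mol to +0.8 kcal/mol, around a median of +0.6 kcal/mol; this step does not belong to those counted and lies within that span. Should a further step of the class come up, the class's rule gives that step's barrier in the conductor-like model of toluene as the one in the gas phase plus 0.6 kcal/mol, in most cases within 0.2 kcal/mol, the span's greatest distance from the median; the margin speaks of the shift alone and leaves open whether the continuum model is right. For the step at hand, 12.8 kcal/mol plus 0.6 kcal/mol gives 13.4 kcal/mol, the very value computed in the conductor-like model of toluene, to the tenth; the barrier in the gas phase, left as it is, lies 0.6 kcal/mol from the value computed in the conductor-like model of toluene.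

How often such an estimate holds was counted on some computed cases of the class; for further cases it may hold less often.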